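Notes to self on the addition of `[NH2:7][C:4](=[O:3])O` to `[CH2:8]=[C:5](C)OC`, giving `[H]/[N:7]=[C:4](\O)[O:3][C:5](C)([CH3:8])OC`. Start with what sits where. In the acid partner, C4 carries three heteroatoms: a hydroxyl group, the carbonyl oxygen O3 and the amino nitrogen N7, and N7 holds the hydrogen H7 that moves. In the other partner, C5 is one end of a carbon-carbon double bond and bears a methoxy group and a methyl group, while C8 is the unsubstituted methylene end.

As drawn, two bonds form and one breaks. C8-H7 forms and C5-O3 forms. N7-H7 breaks. In the product C8 has become a methyl group, O3 links C4 to C5, and N7 is doubly bonded to C4. The reacting atoms O3, C4, N7, H7, C8 and C5 make up a ring of six atoms at the transition state.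

Now what one would expect from the structures alone. The forecaster reasoned that the methoxy group on C5 makes C8 the nucleophilic end of the double bond and lets C5 carry positive charge. It reasoned that H7 would therefore be pulled off nitrogen toward C8 at the start, and that O3 would close onto C5 only afterwards. The forecaster concluded that the path would run in two stages through one transition state. On the height, the forecaster argued that the nitrogen-bound hydrogen is not very acidic and the alkene carbon only moderately basic, so the transfer should be costly with no charged catalyst. It also thought that the imidic product is less stable than the amide form, so the transition state should be central.

Conventions before any numbers: the level is B3LYP-D3(BJ)/def2-SVP in the gas phase and the energies are given in electronic energy, unless something else is named; a barrier is counted from the complex of the two partners. Also, the bond orders are of Wiberg's kind, in the IAO basis.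

Walking the path from the reactant end, the thing to watch is where H7 stands between N7 and C8, and how far O3 still is from C5. The calculation finds that at 24% of the stretch of the path in which the bonds change the electronic energy at B3LYP-D3(BJ)/def2-SVP in the gas phase is 35.0 kcal/mol above the complex of the two partners, with C8-H7 at 1.32 Å (bond order 0.49), C5-O3 at 2.25 Å (0.14), N7-H7 at 1.40 Å (0.39). As for the saddle point itself, the transition state lies at 28% of the stretch of the path in which the bonds change. The climb comes out as a barrier in electronic energy above the complex of the two partners at B3LYP-D3(BJ)/def2-SVP in the gas phase that comes to 35.6 kcal/mol. A single point on the same geometry yields a barrier in electronic energy above the complex of the two partners at ωB97M-V/def2-TZVP//B3LYP-D3(BJ)/def2-SVP in the gas phase that comes to 38.3 kcal/mol. On the height, then: the blind forecast of 31.0 kcal/mol for the barrier in electronic energy above the complex of the two partners at B3LYP-D3(BJ)/def2-SVP in the gas phase was 4.6 kcal/mol too low.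

Past the top, the place to look is the gap between O3 and C5, with an eye on what is left between N7 and H7. In the computed path, at 51% of the stretch of the path in which the bonds change the electronic energy at B3LYP-D3(BJ)/def2-SVP in the gas phase is 32.1 kcal/mol above the complex of the two partners, with C8-H7 at 1.12 Å (bond order 0.79), C5-O3 at 2.03 Å (0.40), N7-H7 at 1.77 Å (0.12).

How do the two bonds that involve H7 relate along the path? Along the path N7-H7 and C8-H7 change together. Regarding the oxygen end, along the path C8-H7 changes before C5-O3. Turning to the sequence the forecaster committed to: the blind forecast that N7-H7 would change before C5-O3 along the path holds: along the path N7-H7 changes before C5-O3. The forecast that the transition state would be central holds: judged by how far the bond changes have come, the transition state is central. Concerning the overall form of the profile, the forecast that the path would run in two stages does not hold: the path has a single stage.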